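`C[C@@:3]1(c2c(F)c(F)c(F)c(F)c2F)[CH:6]=[CH:2][O:9]1>>C/[C:3](c1c(F)c(F)c(F)c(F)c1F)=[CH:6]/[CH:2]=[O:9]`

`C[C@@:3]1(c2ccc([N+](=O)[O-])cc2)[CH:6]=[CH:2][O:9]1>>C/[C:3](c1ccc([N+](=O)[O-])cc1)=[CH:6]/[CH:2]=[O:9]`

The pair shown is made of two reactions of a single class: from left to right as drawn, a four-electron ring opening of a 2H-oxete each time.

Same in both the pentafluorophenyl member and the 4-nitrophenyl member: one molecule on the left-hand side, one on the right-hand side, and the same bond changes. Left-hand side: a four-membered ring of one oxygen and three carbons. Its atoms run O9, C2, C6, C3, with C3 bonded back to O9. C2 and C6 are the doubly bonded pair, and C3 is the saturated ring carbon, bearing a methyl group and an aryl group. Right-hand side: an open chain, an unsaturated aldehyde with C2 as the aldehyde carbon and O9 as its oxygen, the chain running C3, C6, C2, O9.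

Bond changes, told once for both: O9-C3 breaks, so the ring is gone. O9-C2 rises to a double bond. C6-C3 rises to a double bond. C2-C6 drops to a single bond.

The one changed group is the aryl group: pentafluorophenyl in the pentafluorophenyl member, 4-nitrophenyl in the 4-nitrophenyl member. On both sides it sits directly on C3, an atom whose bonds change. Its substituents stand further off: the five fluorines fill the remaining positions of the aryl ring, and the nitro group sits at the para position of that ring.

Two reaction energies within 1.0 kcal/mol of each other are too close to call; otherwise the more negative one is named as the lower; reactants and products keep their gas-phase structures, and the solvent model is applied to these in a single-point calculation; only the medium changes; the reaction energies stay electronic and at B3LYP-D3(BJ)/def2-SVP; one definition serves both members: right-hand side less left-hand side, taken between the reactant and the product, each at its lowest located minimum.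

In the gas phase, -29.2 kcal/mol is computed as the reaction energy of the pentafluorophenyl member, -27.2 kcal/mol as that of the 4-nitrophenyl member: a difference of 2.0 kcal/mol, and the pentafluorophenyl member lies lower.

For the reaction energy in a conductor-like polarizable continuum model of acetonitrile the calculation returns -31.0 kcal/mol for the pentafluorophenyl member and -29.6 kcal/mol for the 4-nitrophenyl member; the two differ by 1.4 kcal/mol, with the pentafluorophenyl member the lower.

On paper, the 4-nitrophenyl member's reaction forwards and the pentafluorophenyl member's backwards add up to an exchange, whose energy is the 4-nitrophenyl member's reaction energy less the pentafluorophenyl member's.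

Between the gas phase and the conductor-like model of acetonitrile the shifts in reaction energy are -1.8 kcal/mol for the pentafluorophenyl member, -2.4 kcal/mol for the 4-nitrophenyl member; the difference between the two changes by 0.6 kcal/mol, from +2.0 kcal/mol to +1.4 kcal/mol.

Within the class (368 counted pairs from 264 reactions), one reaction energy shifts by 1.0 kcal/mol and a pair's difference by 0.6 kcal/mol (median sizes); in eight pairs out of ten the difference changes by 1.1 kcal/mol at most; 303 pairs can be ranked in the gas phase, and in the conductor-like model of acetonitrile the ranking is unchanged in 289, reversed in none and lost, as too close, in 14; this pair was itself counted.

For one more pair from the class, carry the difference in the gas phase over unchanged; eight times out of ten the difference in the conductor-like model of acetonitrile lies within 1.1 kcal/mol of that; of the 303 ranked pairs the ranking survives in 289; the 0.6 kcal/mol of a difference compares with 1.0 kcal/mol for a reaction energy on its own: larger, though not double; the accuracy of the continuum model is not what these counts test.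

The rule, applied to this pair, misses by 0.6 kcal/mol, within the 1.1 kcal/mol allowed; the ranking is the same both times: the pentafluorophenyl member lies lower in the gas phase and in the conductor-like model of acetonitrile.

How often such an estimate holds was counted on some computed cases of the class; for further cases it may hold less often.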